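Notes on two ring openings, the cyclopropyl member `C[C:7]1=[CH:6][C@@H:4](C2CC2)[O:9]1>>C[C:7](/[CH:6]=[CH:4]/C1CC1)=[O:9]` and the 4-pyridyl member `C[C:7]1=[CH:6][C@@H:4](c2ccncc2)[O:9]1>>C[C:7](/[CH:6]=[CH:4]/c1ccncc1)=[O:9]`.

Read from left to right, both reactions drawn here are of one class: each is a four-electron ring opening of a 2H-oxete.

The single change between the two structures is the group on C4: a cyclopropyl ring in the cyclopropyl member, and in the 4-pyridyl member a pyridine ring joined through the carbon opposite its nitrogen. Everything else is drawn alike. Each reactant is a four-membered ring of C4, O9, C7 and C6. C7 carries a methyl group and is double-bonded to C6, while C4 carries one hydrogen and the varied group and is a stereocentre. In both members O9-C4 breaks and the ring opens. No bond forms between atoms that were unbonded. Along the chain, O9-C7 rises to a double bond, C6-C4 rises to a double bond, and C7-C6 drops to a single bond. The varied group stands directly on C4, an atom that loses a bond. Each product is an open-chain enone, a methyl ketone with O9 as its carbonyl oxygen on C7. Its trans double bond joins C6 and C4, and the cyclopropyl or pyridine ring is drawn intact at the C4 end.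

The two barriers have the same kind of zero: the reactant at its lowest located minimum; electronic energy and the level B3LYP-D3(BJ)/def2-SVP apply to every barrier here; gaps of 1.0 kcal/mol or less are left uncalled; both media use one set of geometries, optimised in the gas phase.

In the gas phase one finds a barrier of 19.8 kcal/mol for the cyclopropyl member and of 19.9 kcal/mol for the 4-pyridyl member; with 0.1 kcal/mol between the two, the barriers are too close to call.

For the cyclopropyl member the barrier in a conductor-like polarizable continuum model of acetonitrile is 17.7 kcal/mol, for the 4-pyridyl member it is 19.0 kcal/mol; the gap is 1.3 kcal/mol, and the lower barrier is the cyclopropyl member's.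

From the gas phase to the conductor-like model of acetonitrile the cyclopropyl member's barrier moves by -2.1 kcal/mol and the 4-pyridyl member's by -0.9 kcal/mol; taken as the 4-pyridyl member's barrier less the cyclopropyl member's, the gap is +0.1 kcal/mol in the gas phase and +1.3 kcal/mol in the conductor-like model of acetonitrile, a move of 1.2 kcal/mol.

Among 368 counted pairs that 264 reactions of the class form, the same change of medium moves a barrier by 1.8 kcal/mol in the median and a pair's gap by 0.4 kcal/mol, sizes without sign; eight of ten gaps move by 0.9 kcal/mol or less; of the 296 pairs whose gap is called in the gas phase, the order in the conductor-like model of acetonitrile is the same in 287, the reverse in none and too close to call in 9; this pair is one of those counted.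

When a further pair of the class is taken up, what the gap is in the gas phase serves as the estimate in the conductor-like model of acetonitrile, and eight of ten stay within 0.9 kcal/mol of that; a barrier by itself moves by 1.8 kcal/mol in the median, at least twice as far as a gap (0.4 kcal/mol); how true the continuum model is lies outside these numbers.

For this pair the gap's move is 1.2 kcal/mol: beyond the 0.9 kcal/mol that covers eight cases of ten; and an order that cannot be called in the gas phase is called in the conductor-like model of acetonitrile: the lower barrier is the cyclopropyl member's.

How often such an estimate holds was counted on some computed cases of the class; for further cases it may hold less often.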